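Look at the two molecules as they are drawn, `[O:6]=[CH:8][NH2:1]` and `C1C[CH2:5][CH2:10][NH:3]1`. In the first, the carbonyl carbon C8 carries the oxygen O6, the amino nitrogen N1 and one hydrogen. The second is a saturated five-membered ring in which N3 bears the hydrogen H3. C10 is the methylene group next to N3, and C5 is the methylene group next to C10. The product is `C(C[CH2:5][CH:8]([OH:6])[NH2:1])[N:3]=[CH2:10]`, an open chain.

Which bonds must change? The new bond C8-C5 forms, and so does O6-H3. The ring bond C5-C10 breaks, and N3-H3 breaks as well. C10-N3 rises to a double bond, and C8-O6 drops to a single bond. You can trace H3, N3, C10, C5, C8 and O6 round in a closed loop; N1 hangs outside it.

What would one expect from the structures alone? A forecaster who saw no number reasoned that an ordinary carbon-carbon single bond would have to be torn apart, and mistakenly supposed that there was nothing nearby to steady either end, though the lone pair on N3 can in fact steady C10. It therefore expected a costly step. The forecaster judged that the carbonyl double bond would be traded for a weaker carbon-nitrogen one while the ring is given up, so the transition state should come late. On the sequence, the forecaster pictured H3 leaving N3 before it is bound to O6. The freed lone pair on N3 was then expected to push C5 away from C10 and onto C8. The path should accordingly run in two stages across one transition state.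

Now walk the path. Two conventions are needed: what follows is electronic energy at B3LYP-D3(BJ)/def2-SVP in the gas phase wherever nothing else is named, with each barrier counted from the complex of the two partners, and the bond orders are of Wiberg's kind, in the IAO basis and the charges are IAO charges.

Where do the atoms stand at the start of the stretch? Keep your eye on the ring bond and on H3: 1% into the stretch of the path in which the bonds change, the electronic energy at B3LYP-D3(BJ)/def2-SVP in the gas phase stands at 44.5 kcal/mol above the complex of the two partners; C8-C5 is 2.60 Å long (bond order 0.03), O6-H3 is 1.87 Å long (0.05), C5-C10 is 1.97 Å long (0.83), N3-H3 is 1.02 Å long (0.86).

Next, go to the middle of the stretch and look at the same four bonds again, the two carbon-carbon contacts above all: 50% into that stretch the energy stands at 82.5 kcal/mol; C8-C5 is 2.16 Å long (bond order 0.45), O6-H3 is 1.57 Å long (0.16), C5-C10 is 2.47 Å long (0.26), N3-H3 is 1.07 Å long (0.72).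

Where is the top? In the calculation, the transition state comes at 52% of the stretch of the path in which the bonds change. On its position, the blind forecast that the transition state would be late does not hold: judged by how far the bond changes have come, the transition state is central.

How high is it? The top of this path corresponds to a barrier in electronic energy above the complex of the two partners at B3LYP-D3(BJ)/def2-SVP in the gas phase that comes to 82.6 kcal/mol. With the second functional on the same geometry you get a barrier in electronic energy above the complex of the two partners at ωB97M-V/def2-TZVP//B3LYP-D3(BJ)/def2-SVP in the gas phase that comes to 87.1 kcal/mol. As for the height, the blind forecast of 65.0 kcal/mol for the barrier in electronic energy above the complex of the two partners at B3LYP-D3(BJ)/def2-SVP in the gas phase was 17.6 kcal/mol too low.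

Which bond goes when? For the ring bond and the hydrogen, along the path C5-C10 changes before N3-H3. For the two carbon-carbon bonds, along the path C8-C5 lags behind C5-C10. You can pin this down by the midpoints of change: C5-C10 reaches half of its change at 34% of the stretch of the path in which the bonds change, while N3-H3 reaches half of its change at 66% of that stretch. So the forecast that H3 would leave N3 before C5-C10 broke does not hold. And the two bonds to H3: the blind forecast that N3-H3 would change before O6-H3 along the path does not hold: along the path N3-H3 and O6-H3 change together.

That leaves the form of the path as a whole. The forecast that the path would run in two stages does not hold: the path has a single stage.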